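How much does the barrier of this step depend on the kind of calculation, and what do I allow for on a next step of its class?

Let us begin with the groups on the reacting atoms, as drawn: `[H]/[C-:7]=C(\C)[N+:8]([C:5](=C)C)=[CH2:4]>>C=[C:5](C)/[CH:7]=C(/C)[N:8]=[CH2:4]`.

In this step, as in every member of its class, a carbon-carbon bond forms and a carbon-nitrogen bond breaks; the members are steps that start from one molecule, all from a public data set and recomputed here.

The sorting looks at the changing bonds and at which of them share an atom, at nothing beyond in the molecule; the members hold up to 10 non-hydrogen atoms.

The reactant is an open chain with two formal charges and no net charge. C7 holds the negative charge: it bears one hydrogen and a double bond to a carbon that carries a methyl group and N8. N8 holds the positive charge and has three carbon neighbours: that same carbon, the methylene carbon C4, joined to it by a double bond, and C5. C5 belongs to an isopropenyl group, where it bears a methyl group and a double bond to a terminal methylene. Two atoms, N8 and the methyl-bearing carbon, stand between C5 and C7 in the chain. In the step the C5-C7 bond forms and the C5-N8 bond breaks, and the isopropenyl group changes its seat from N8 to C7. New in the product is the C5-C7 bond: C7 now bears the isopropenyl group and its hydrogen, N8 has two carbon neighbours, and neither atom carries a formal charge.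

The geometries come from B3LYP-D3(BJ)/def2-SVP; the barriers, electronic energies in the gas phase, count from the minimum at the reactant end of the path.

This step's barrier reads 10.6 kcal/mol at B3LYP/def2-SVP and 11.1 kcal/mol at B3LYP-D3(BJ)/def2-SVP, a move by +0.5 kcal/mol.

The 155 steps of its class computed alike show +0.3 kcal/mol in the median for that change, eight of ten between -0.3 kcal/mol and +0.8 kcal/mol: this step lies inside that span.

A small median move, +0.3 kcal/mol: the allowance is what to mind; for a next step of this class computed alike, add the class's median to its barrier at B3LYP/def2-SVP and allow 0.6 kcal/mol either way for the barrier at B3LYP-D3(BJ)/def2-SVP: in the class itself that held for eight of ten or more of the steps.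

Taken as it is, this step's barrier at B3LYP/def2-SVP misses the one at B3LYP-D3(BJ)/def2-SVP by 0.5 kcal/mol; with the median added the sum reads 10.9 kcal/mol and misses by 0.2 kcal/mol: within the allowance.

This step belongs to the 155 steps counted.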